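Which bonds have to be made and broken, named atom by atom, in `Cl[C:1](=[CH2:2])[CH:4]=[O:9].CO[C:7](OC)=[CH2:6]>>CO[C:7]1(OC)[CH2:2][C:1](Cl)=[CH:4][O:9][CH2:6]1`?

As drawn, from left to right, this step is a hetero-Diels-Alder reaction of a heterodiene with an alkene.

Two bonds form, C2-C7 and O9-C6. No pair of atoms comes apart; what is lost at three places is the second link of a double bond.

What are the two molecules on the left? `Cl[C:1](=[CH2:2])[CH:4]=[O:9]` is an aldehyde that carries a chlorine. It holds a chain of four atoms, C2, C1, C4 and O9, with a double bond at each end of the chain, C2-C1 and C4-O9. `CO[C:7](OC)=[CH2:6]` is the alkene, and its one double bond is C7-C6.

What sits at the reacting atoms? C2 and C6 are methylene ends, each with two hydrogens. C7 carries two methoxy groups. O9 is the aldehyde oxygen, and C4 bears the aldehyde hydrogen. C1, inside the chain, carries the chlorine. C2-C7 ties a methylene end to the carbon with the methoxy groups, and O9-C6 ties the oxygen to the other methylene end.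

What becomes of the double bonds? C2-C1 drops to a single bond, C4-O9 drops to a single bond, and C7-C6 drops to a single bond. C1-C4 rises to a double bond.

What stands on the right? `CO[C:7]1(OC)[CH2:2][C:1](Cl)=[CH:4][O:9][CH2:6]1` is one molecule, a six-membered ring with one oxygen in it.

Each reaction energy is the difference between the separate, relaxed molecules of the two sides: what the product side has, less what the reactant side has; in this class two molecules become one; energies, geometries and harmonic frequencies alike come from B3LYP-D3(BJ)/def2-SVP, gas phase.

A correction of +5.3 kcal/mol leads from this step's reaction energy of -29.3 kcal/mol in electronic energy to -24.0 kcal/mol with zero-point energy.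

Zero-point energy is what vibrations hold even at absolute zero; two molecules end as one, so free motion has turned into further vibrations, and the product side holds more zero-point energy.

Across all classes, over 22,029 computed steps in which two molecules become one (none larger than 28 non-hydrogen atoms), the corrections centre on a median of +4.5 kcal/mol, with four in five between +3.4 kcal/mol and +5.6 kcal/mol; so a step of no known class is estimated by its electronic reaction energy plus 4.5 kcal/mol, with 1.1 kcal/mol as the margin. That margin comes from the classes counted, most of them cycloadditions, and holds less often outside them.

Within the class, over 174 counted steps, the correction has its median at +5.3 kcal/mol; +4.9 kcal/mol to +6.0 kcal/mol holds four of five; this step lies inside that range.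

The finer rule puts the reaction energy with zero-point energy of a further step of the class at its electronic reaction energy plus 5.3 kcal/mol, margin 0.7 kcal/mol (how far that range reaches from its median); what the margin covers is the correction's spread, not the error of a reaction energy.

For this step the coarser estimate is -24.8 kcal/mol, the computed value -24.0 kcal/mol: 0.8 kcal/mol away, inside the coarser rule's margin of 1.1 kcal/mol.

The class's rule on this step: -29.3 kcal/mol plus 5.3 kcal/mol gives -24.0 kcal/mol, which is the computed value to the tenth; the nearer estimate is the class's.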